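Two molecules meet: carbon monoxide, `[C-:1]#[O+:9]`, and a urea that carries a methyl and a hydroxyl group on one of its nitrogens, `C[N:2](O)[C:5](N)=O`. The product `C[N:2](O)[C:1](=[O:9])[C:5](N)=O` has the carbon monoxide carbon sitting between that nitrogen and the urea carbonyl carbon. As drawn, C1-C5 forms, N2-C1 forms and N2-C5 breaks. In the calculation, where the path begins, the two partners lie side by side in one complex.

The IAO charges on the labelled atoms, at B3LYP-D3(BJ)/def2-SVP, in e, each at the reactant end of the path, at the transition state and at the product end: O9 -0.20, -0.44, -0.52; C1 0.20, 0.08, 0.32; C5 0.49, 0.46, 0.39; N2 -0.06, 0.08, 0.06.

C1 is the carbon of carbon monoxide, drawn with a formal negative charge in the starting material and as an amide-type carbonyl carbon in the product, and at the transition state C1 is more negative than at the reactant end of the path, by 0.12 e, and than at the product end, by 0.24 e. O9 is the oxygen attached to that carbon, drawn with a formal positive charge at the start and as a plain carbonyl oxygen at the end; the largest shift toward negative charge among the labelled atoms on the way to the transition state is O9's: 0.24 e. N2 is the urea nitrogen that holds the methyl and the hydroxyl group, and it swaps one carbonyl carbon neighbour for another in this step; among the labelled atoms N2 has become more positive by 0.14 e on the way to the transition state, more than any other.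

The Wiberg bond orders (IAO basis, at B3LYP-D3(BJ)/def2-SVP) of the bonds that change, again at the reactant end of the path, the transition state and the product end: C1-C5 0.00, 0.35, 0.90; N2-C1 0.03, 0.93, 1.30; N2-C5 1.05, 0.44, 0.00; C1-O9 2.46, 1.80, 1.55.

The three atoms C1, N2 and C5 make up a three-membered ring at the transition state, with O9 hanging outside it. For the sides of that ring, among the bonds that form or break the one furthest along at the transition state is N2-C1, which forms, at 71% of its change in bond order; the one least far along is C1-C5, which forms, at 38%.

Added up over the changing bonds that end at one atom, the Wiberg orders at the reactant end of the path, at the transition state and at the product end come to: C1 (C1-C5, N2-C1 and C1-O9): 2.49, 3.08, 3.75, at the transition state neither lowest nor highest by as much as 0.10; N2 (N2-C1 and N2-C5): 1.08, 1.37, 1.30, at the transition state neither lowest nor highest by as much as 0.10.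

Of every 100 labelled atoms, in the steps computed for this set as this one was, that have two or more changing bonds and are more negative at the transition state than at either end of the path, the sum of these bonds' orders is lowest at the transition state, by 0.10 or more against both ends, in 95, neither lowest nor highest by that much in 5, and highest in 0; C1 is one of the 5 in which it is neither.

For slipping the carbon monoxide carbon into the urea's nitrogen-carbonyl link, the computed result is a barrier of 65.0 kcal/mol in electronic energy above the separated molecules at ωB97M-V/def2-TZVP//B3LYP-D3(BJ)/def2-SVP in the gas phase.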